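`Fc1ccc([CH2:2][C@H:8]2[CH2:6][CH2:3][N:4](CC#Cc3cc4nc([nH]c4cc3)O)[C@H:1]([CH2:5]2)[CH3:7])cc1`

The part that moves is the piperidine ring C1-C5-C8-C6-C3-N4, which carries a methyl group, C7, on C1 and a fluorobenzyl arm, starting at C2, on C8. On N4 sits a propargyl arm that runs out to a benzimidazole ring with a hydroxyl group. We put the whole molecule on the board: `Fc1ccc([CH2:2][C@H:8]2[CH2:6][CH2:3][N:4](CC#Cc3cc4nc([nH]c4cc3)O)[C@H:1]([CH2:5]2)[CH3:7])cc1`

No bond forms or breaks: this is a piperidine ring leaving its chair. We keep our eyes on those ring atoms and on the groups at C1 and C8. Both energies and geometries rest on a neural network potential, OrbMol v2. We start by marking where the groups sit. In the chair, C7 on C1 is equatorial and C2 on C8 is equatorial. The two minima are a chair and a twist-boat.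

The forecaster began from the familiar cost of taking a saturated ring out of its chair, with a crossing and a twist-boat at their usual heights. It took the start to be nearly strain-free, with the propargyl arm on N4 presumably well out of the way, and judged that N4 softened the ring a little, as it can flatten or invert cheaply. Against that softness it set a small penalty: at the crossing the torsion around the N4-C1 bond must pass near eclipsing, which brings C7 towards the propargyl arm. The benzyl arm on C8 seemed remote and free to rotate out of trouble, so it added little. A twist-boat looked able to keep C7 and C2 pointing outward, one perhaps somewhat bowsprit-like, and a weak contact from the fluorophenyl ring might ease the end a little. The benzimidazole end was dismissed as too far away to matter. The forecaster therefore committed to a barrier and an end state both lying about where the plain ring puts them.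

Now we turn to the calculation. Gas-phase electronic energy is meant, counted from the first minimum, if nothing else is said. Climbing out of the chair, we find a saddle point 12.2 kcal/mol above the start in electronic energy. A single starting conformer lies behind the barrier. The guess for the barrier in electronic energy, 10.5 kcal/mol, was 1.7 kcal/mol too low. Beside that energy we write a barrier of 12.8 kcal/mol in free energy at 298 K, Grimme's treatment of low modes.

We then read the geometry of the crossing from two numbers, one for N4 and one for the whole ring. The angle sum at N4 reads 344° at the top, against about 345° in the chair and about 340° in the twist-boat. At the top the ring's puckering amplitude comes to 0.57 Å; it is 0.55 Å in the chair and 0.78 Å in the twist-boat.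

We walk on to the end of the step. The step ends 5.7 kcal/mol above its start in electronic energy. In free energy at 298 K the end lies at 5.9 kcal/mol against the start. On the end minus the start in electronic energy the forecaster said 5.5 kcal/mol, which is 0.2 kcal/mol too low. From there we also write down a barrier of 6.5 kcal/mol in electronic energy for the way back.

We add a note on where these energies come from. The potential aims to copy ωB97M-V in def2-TZVPD. One last line marks the edge of what we have drawn. The step ends short of the opposite chair, which was left out.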